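The question: in the step `CC[CH:8]=[C:2]=O.CCC(C)=[C:5]=[O:3]>>CC/C(C)=[C:5]1/[C@@H:8](CC)[C:2](=O)[O:3]1`, which bonds change between which atoms, and what barrier does the calculation give for it? One molecule, `CC[CH:8]=[C:2]=O`, is a ketene with a monosubstituted end: C8 bears an ethyl group and one hydrogen and is doubly bonded to C2, the central ketene carbon, whose other double bond goes to an unlabelled oxygen. The other molecule, `CCC(C)=[C:5]=[O:3]`, is a ketene with a disubstituted end: an unlabelled carbon bears an ethyl group and a methyl group and is doubly bonded to C5, the central ketene carbon, whose other double bond goes to O3. As drawn, from left to right, this step is a [2+2] cycloaddition of two ketenes to a 4-alkylidene beta-lactone (the diketene type).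

The two ketenes react through different double bonds: the monosubstituted ketene through its carbon-carbon double bond, C8-C2, and the disubstituted ketene through its carbon-oxygen double bond, C5-O3. The unlabelled oxygen on C2 and the unlabelled carbon on C5 stand outside these two bonds. Two bonds form. The new bond C8-C5 joins the substituted end of the monosubstituted ketene to the central carbon of the disubstituted ketene. The new bond C2-O3 joins the central carbon of the monosubstituted ketene to the oxygen of the disubstituted ketene. C8-C2 drops to a single bond, and C5-O3 drops to a single bond.

The product has a new four-membered ring of C5, C8, C2 and O3. In it, C2 bears a carbonyl oxygen, C8 is a stereocentre with its ethyl group and hydrogen, and C5 bears a double bond outside the ring to the carbon with the ethyl and methyl groups.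

Both barriers are electronic energies in the gas phase, counted from the separated molecules, on geometries from B3LYP-D3(BJ)/def2-SVP. This step's barrier reads 21.2 kcal/mol at M06-2X/def2-TZVP and 19.7 kcal/mol at ωB97M-V/def2-TZVP, a move by -1.5 kcal/mol. Over 266 steps of the class, computed alike, that change has a median of -0.9 kcal/mol; its middle eight tenths run from -1.8 kcal/mol to -0.3 kcal/mol: this step lies inside that span. For a next step of this class computed alike: add the class's median to the barrier at M06-2X/def2-TZVP and allow for 0.9 kcal/mol: so near the sum came to the barrier at ωB97M-V/def2-TZVP in eight of ten or more of these steps. For this step too the sum came within the allowance: 20.3 kcal/mol, 0.6 kcal/mol from its barrier at ωB97M-V/def2-TZVP.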